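`C/[N:1]=[CH:4]/[O:8][C:6](C)=O>>C[N:1]([CH:4]=[O:8])[C:6](C)=O`

`CC(C)/[N:1]=[CH:4]/[O:8][C:6](C)=O>>CC(C)[N:1]([C:6](C)=O)[CH:4]=[O:8]`

Taken from left to right as drawn, the one reaction is a Mumm rearrangement and so is the other.

The single change between the two reactions is the group on N1: a methyl group in the methyl member, an isopropyl group in the isopropyl member. On the left-hand side of each reaction, N1 is double-bonded to C4, and C4 carries O8, which holds the acetyl carbon C6. On the right-hand side, N1 carries both C6 and C4, and O8 is the carbonyl oxygen of the formyl group at C4. In both members, the N1-C6 bond is new and the O8-C6 bond is gone. C4-O8 rises to a double bond, and C4-N1 drops to a single bond. On each side, the changed group stands directly on N1, an atom whose bonds change. In the isopropyl member, its central carbon is the atom bonded to N1, and that carbon carries the two methyl ends.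

What is compared throughout is the electronic reaction energy at B3LYP-D3(BJ)/def2-SVP; lower means more negative or less positive, and a lower member is named only where the two differ by more than 1.0 kcal/mol; the four numbers rest on the structures optimised in the gas phase; either member's reaction energy is a difference between the reactant and the product, each at its lowest located minimum: right-hand side less left-hand side.

For the reaction energy in the gas phase the calculation returns -22.1 kcal/mol for the methyl member and -16.6 kcal/mol for the isopropyl member; the difference comes to 5.5 kcal/mol, and the lower value belongs to the methyl member.

In a conductor-like polarizable continuum model of acetonitrile the reaction energy of the methyl member is -23.2 kcal/mol and that of the isopropyl member -17.5 kcal/mol: the methyl member is lower in reaction energy by 5.7 kcal/mol.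

Subtracting the methyl member's reaction energy from the isopropyl member's gives the energy of a formal exchange: the isopropyl member's reaction forwards, the methyl member's backwards.

On going from the gas phase to the conductor-like model of acetonitrile the reaction energy of the methyl member shifts by -1.1 kcal/mol, the one of the isopropyl member by -0.9 kcal/mol; the difference between the two changes by 0.2 kcal/mol, from +5.5 kcal/mol to +5.7 kcal/mol.

For 136 pairs from 109 reactions of the class, the median shift of a reaction energy is 0.9 kcal/mol in size, the median change of a difference 0.7 kcal/mol; eight in ten differences change by 1.2 kcal/mol or less; a lower member is named in the gas phase in 96 pairs; in the conductor-like model of acetonitrile that member stays lower in 92, gives way in none, and the call is too close in 4; that count includes this pair.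

If a further pair from the class is to be judged, no correction is applied: the difference in the gas phase is taken over in the conductor-like model of acetonitrile, and eight times out of ten that misses by 1.2 kcal/mol or less; of the 96 ranked pairs the ranking survives in 92; one reaction energy alone shifts by 0.9 kcal/mol in the median, more than the 0.7 kcal/mol of a difference but short of double; whether the continuum model is right in itself, these counts do not say.

Carried over unchanged, this pair's difference would be off by 0.2 kcal/mol, within the 1.2 kcal/mol allowed; the ranking is the same both times: the methyl member lies lower in the gas phase and in the conductor-like model of acetonitrile.

How often such an estimate holds was counted on some computed cases of the class; for further cases it may hold less often.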